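`O=[S@@:9]1[O:2][CH2:1][CH:4]=[CH:5][C@H:7]1c1cccc(Cl)c1>>O=[S:9]=[O:2].Clc1cccc(/[CH:7]=[CH:5]/[CH:4]=[CH2:1])c1`

`COC[C@@H:7]1[CH:5]=[CH:4][CH2:1][O:2][S@:9]1=O>>COC/[CH:7]=[CH:5]/[CH:4]=[CH2:1].O=[S:9]=[O:2]`

The two reactions drawn here belong to one class: read from left to right, each is a retro-hetero-Diels-Alder loss of sulfur dioxide from a sultine to a diene.

The 3-chlorophenyl member and the methoxymethyl member differ in one group, the group on C7. In the 3-chlorophenyl member, that group is a benzene ring joined to C7 through one ring carbon, with a chlorine meta to that attachment. In the methoxymethyl member, it is a methylene carbon carrying a methoxy group. All else in the two reactants is drawn alike. Each is a six-membered ring of S9, O2, C1, C4, C5 and C7. S9 carries a doubly bonded oxygen outside the ring, C1 is a methylene carbon, and a double bond joins C4 and C5. In both reactions two ring bonds break, C7-S9 and C1-O2. C7-C5 rises to a double bond, C4-C1 rises to a double bond, O2-S9 rises to a double bond, and C5-C4 drops to a single bond. The changed group stands directly on C7, an atom of the breaking bond C7-S9. The products are sulfur dioxide, made up of S9, O2 and the second oxygen, and an open-chain diene running C7, C5, C4, C1. That diene ends in a methylene at C1, has the trans double bond C7-C5 as drawn, and keeps the group on C7.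

The energies in both media rest on the geometries optimised in the gas phase; every barrier below is an electronic energy at B3LYP-D3(BJ)/def2-SVP; the two barriers have the same kind of zero: the reactant at its lowest located minimum; no lower barrier is named where the two lie within 1.0 kcal/mol.

In the gas phase the barrier is 17.8 kcal/mol for the 3-chlorophenyl member and 20.7 kcal/mol for the methoxymethyl member: the 3-chlorophenyl member has the lower barrier, by 2.9 kcal/mol.

In a conductor-like polarizable continuum model of toluene the calculation gives 18.1 kcal/mol for the 3-chlorophenyl member and 20.6 kcal/mol for the methoxymethyl member: the 3-chlorophenyl member has the lower barrier, by 2.5 kcal/mol.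

The change from the gas phase to the conductor-like model of toluene moves the 3-chlorophenyl member's barrier by +0.3 kcal/mol and the methoxymethyl member's by -0.1 kcal/mol; the gap, the methoxymethyl member's barrier less the 3-chlorophenyl member's, goes from +2.9 kcal/mol to +2.5 kcal/mol: a move of 0.4 kcal/mol.

With 240 pairs of 221 reactions of this class counted, the same change of medium moves a barrier by 0.3 kcal/mol in the median and a pair's gap by 0.2 kcal/mol, sizes without sign; eight of ten gaps move by 0.4 kcal/mol or less; where the gap is called in the gas phase, in 117 pairs, the order holds in the conductor-like model of toluene in 112, turns in none and is too close to call in 5; this pair is one of those counted.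

With a further pair of the class in view, the gap in the gas phase stands for the gap in the conductor-like model of toluene, give or take 0.4 kcal/mol in eight cases of ten; a barrier by itself moves by 0.3 kcal/mol in the median, more than a gap (0.2 kcal/mol) but less than twice as far; what is counted is what the change of medium does to a pair's gap, not the error of the continuum model.

The gap of this pair moves by 0.4 kcal/mol, which lies within the 0.4 kcal/mol that covers eight cases of ten; the order of the two holds, with the 3-chlorophenyl member the lower in the gas phase as in the conductor-like model of toluene.

How often such an estimate holds was counted on some computed cases of the class; for further cases it may hold less often.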